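What can be read off the drawing before any number is asked for? The reactant `C/[CH:2]=[CH:3]/[CH2:1][CH2:5]/[CH:9]=[CH:8]/C(F)F` is an open chain with two double bonds, C2-C3 and C9-C8, joined through the two methylene carbons C1 and C5. A methyl group sits on C2. A difluoromethyl group sits on C8. The product `C[C@H:2]([CH:3]=[CH2:1])[C@@H:8](C(F)F)[CH:9]=[CH2:5]` carries both groups on neighbouring saturated carbons, each of which also bears a vinyl group.

Which bonds have to change to get there? C2-C8 forms, and C1-C5 breaks. C3-C1 rises to a double bond, and so does C5-C9. C2-C3 drops to a single bond, and C9-C8 does likewise. At the transition state the reacting atoms form a ring of six atoms, in the boat shape.

What would one say from the structures alone? The forecaster reasoned that breaking and forming would happen in the same motion, so that the path should show no intermediate. It reasoned that the exchange of two internal alkenes for two terminal ones should leave the two ends close in energy, so that the transition state was expected near the middle. The forecaster thought the ends of the chain would be slow to pair up, and it thought the cleaving bond would give way readily, so the breaking was expected to run ahead of the forming. For the height, the forecaster assumed that the boat would cost extra over the chair and that the two substituents would add little of their own.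

Before any of this can be checked, two conventions have to be known. On the energies: what follows is electronic energy at B3LYP-D3(BJ)/def2-SVP in the gas phase wherever nothing else is named, with each barrier counted from the minimum at the reactant end of the path. On the bonds: the bond orders are of Wiberg's kind, in the IAO basis.

Where do the atoms stand near the reactant end? In the calculation, at 3% of the stretch of the path in which the bonds change the electronic energy at B3LYP-D3(BJ)/def2-SVP in the gas phase is 18.9 kcal/mol above the minimum at the reactant end of the path, with C2-C8 at 2.67 Å (bond order 0.03), C1-C5 at 1.69 Å (0.90).

How high is the top? The path passes over a barrier in electronic energy above the minimum at the reactant end of the path at B3LYP-D3(BJ)/def2-SVP in the gas phase that comes to 40.9 kcal/mol. A single point on the same geometry yields a barrier in electronic energy above the minimum at the reactant end of the path at ωB97M-V/def2-TZVP//B3LYP-D3(BJ)/def2-SVP in the gas phase that comes to 49.6 kcal/mol. As to the height, the blind forecast of 41.0 kcal/mol for the barrier in electronic energy above the minimum at the reactant end of the path at B3LYP-D3(BJ)/def2-SVP in the gas phase lies 0.1 kcal/mol over the calculated value and counts as a hit.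

And where along the bond changes does that top lie? The blind forecast that the transition state would be central holds: judged by how far the bond changes have come, the transition state is central.

The next thing to look at is the far side of the top, with an eye on the same two bonds. There, at 77% of the stretch of the path in which the bonds change the electronic energy at B3LYP-D3(BJ)/def2-SVP in the gas phase is 33.1 kcal/mol above the minimum at the reactant end of the path, with C2-C8 at 1.98 Å (bond order 0.71), C1-C5 at 2.61 Å (0.08).

Do the two sigma bonds trade places at one pace? Now the sequence: the blind forecast that C1-C5 would change before C2-C8 along the path holds: along the path C2-C8 lags behind C1-C5.

One question remains, namely whether anything interrupts the path between its ends. The forecast that the path would run in one stage holds: the path has a single stage.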